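In `C/[C:6](N)=[N:8]/C[C:5](=O)[OH:4]` the oxygen O4 of the acid group is bonded to C5, and the nitrogen N8 is doubly bonded to C6. In `C[C:6](N)([N:8]1C[C:5]1=O)[OH:4]` the same oxygen stands on C6, and N8 is joined to C5, so a three-membered ring of N8, C5 and the methylene carbon between them has closed. Read off the drawings, C5-N8 forms, C6-O4 forms, C5-O4 breaks, and C6-N8 drops to a single bond. The four reacting atoms make a ring of four at the transition state. Which other reactions change the same bonds?

The members of the class share this much: C5-N8 and C6-O4 form, C5-O4 breaks, and C6-N8 changes its bond order, from one reactant molecule, in the RGD1 data set, computed anew at B3LYP-D3(BJ)/def2-SVP. Nothing else is shared by rule. The numbers of the class are counted over 47 of the reactions of this class from the RGD1 data set that we have computed anew, each with a path of our own that joins its two ends.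

How long are the three bonds at the saddle points of that set? For the new carbon-nitrogen bond the statistics show a 90th-percentile C5-N8 length of 2.41 Å at the transition states of the class. For the new carbon-oxygen bond they span a 10th-percentile C6-O4 length of 1.59 Å and a 90th-percentile C6-O4 length of 2.02 Å. For the bond that is given up they show a 90th-percentile C5-O4 length of 2.28 Å.

What do these statistics say for the present molecule, and where does its own saddle point lie? The optimised saddle point has lengths of 1.55 Å for C5-N8 and 1.90 Å for C6-O4 and 1.85 Å for C5-O4 at the transition state. For the ring-closing bond, the class card's estimate of 2.21 Å for C5-N8 at the transition state, made without this reaction, came out 0.66 Å too long. For the bond that carries the oxygen to its new carbon, the class card's estimate of 1.71 Å for C6-O4 at the transition state, made without this reaction, came out 0.19 Å too short. For the bond of the acid group, the class card's estimate of 2.18 Å for C5-O4 at the transition state, made without this reaction, came out 0.33 Å too long.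

Which of the two bonds to O4 is the longer one at that point? In the calculation, C6-O4 at the transition state, 1.90 Å, is longer than C5-O4, 1.85 Å.

How far have the bonds at C5 changed? Here by bond order is meant the Wiberg bond order in the IAO basis, at B3LYP-D3(BJ)/def2-SVP. On that scale, C5-O4 and C5-N8 are about equally far along at the transition state. As for the place of the saddle point on the path, this is a central transition state.

Now the question of height can be put. From here on, energies are given in electronic energy at ωB97M-V/def2-TZVP//B3LYP-D3(BJ)/def2-SVP in the gas phase, unless something else is named, and a barrier is counted from the minimum at the reactant end of the path.

What is the anchor? The set of recomputed reactions has a median barrier of the class of 63.2 kcal/mol in electronic energy above the minimum at the reactant end of the path.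

What does the card say for this molecule when this molecule itself is left out of the count? As it turned out, the class card's estimate of 62.8 kcal/mol for the barrier in electronic energy above the minimum at the reactant end of the path at ωB97M-V/def2-TZVP//B3LYP-D3(BJ)/def2-SVP in the gas phase, made without this reaction, came out 10.7 kcal/mol too low.

How good is such an estimate over the set? The test in which the members are left out in turn yields a mean absolute error of 12.3 kcal/mol for the card's own estimate of the barrier in electronic energy (the median of the other members), each member left out in turn. In the same test, for 2% of the members the left-out estimate lies within two kcal/mol of the calculated barrier.

How high is the climb for this reaction itself, and where does the path end? Its own computed path has a 73.5 kcal/mol barrier in electronic energy above the minimum at the reactant end of the path at ωB97M-V/def2-TZVP//B3LYP-D3(BJ)/def2-SVP in the gas phase. Between its ends the path shows a reaction energy of 38.3 kcal/mol in electronic energy between the minima at the two ends of the path at ωB97M-V/def2-TZVP//B3LYP-D3(BJ)/def2-SVP in the gas phase.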